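I make molecules for a living, so I start with what is drawn. In `CC(C)(C)c1cc[c:6](-[c:8]2[n:2][o:3][c:5](=O)[o:7]2)o1>>CC(C)(C)c1cc[c:6]([N:2]=[C:8]=[O:7])o1.O=[C:5]=[O:3]` the left side holds two rings joined by one bond, C6-C8. C6 is a furan carbon beside the furan oxygen, and the other carbon beside that oxygen carries a tert-butyl group. C8 sits in a five-membered ring with N2 and O7 as its neighbours. O3 is bonded to N2, and C5, which carries a carbonyl oxygen, closes the ring between O3 and O7.

On the right, C6 carries N2, N2 is bonded to C8, and C8 is bonded to O7, while C5 and O3 have left as carbon dioxide. As drawn, from left to right, this step is a loss of carbon dioxide from a dioxazolone to an isocyanate (the Lossen type). Comparing the two sides, C6-N2 forms, and C6-C8, N2-O3 and C5-O7 break. C8-O7 rises to a double bond. O3-C5 rises to a double bond as well.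

The saddle point and the minima on both sides were optimised at B3LYP-D3(BJ)/def2-SVP in the gas phase. Two further levels, B3LYP-D3(BJ)/6-31G(d) and B3LYP/6-31G(d), are single points on those structures. What I want to know is plain. How high is the saddle point? How far apart do the numbers lie from level to level?

What follows is electronic energy at B3LYP-D3(BJ)/def2-SVP in the gas phase, with each barrier counted from the reactant at its lowest located minimum, wherever nothing else is named. The optimised structures come out with a barrier of 39.6 kcal/mol above the reactant at its lowest located minimum, in electronic energy at B3LYP-D3(BJ)/def2-SVP in the gas phase. The first single point gives a barrier of 38.2 kcal/mol above the reactant at its lowest located minimum, in electronic energy at B3LYP-D3(BJ)/6-31G(d)//B3LYP-D3(BJ)/def2-SVP in the gas phase. The second single point gives a barrier of 38.4 kcal/mol above the reactant at its lowest located minimum, in electronic energy at B3LYP/6-31G(d)//B3LYP-D3(BJ)/def2-SVP in the gas phase.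

Now the other end of the step, `CC(C)(C)c1ccc(N=C=O)o1` plus `O=C=O`. For the optimised structures the calculation has a reaction energy of -42.0 kcal/mol between the separate, relaxed molecules of the two sides, in electronic energy at B3LYP-D3(BJ)/def2-SVP in the gas phase. The first single point comes to a reaction energy of -36.5 kcal/mol between the separate, relaxed molecules of the two sides, in electronic energy at B3LYP-D3(BJ)/6-31G(d)//B3LYP-D3(BJ)/def2-SVP in the gas phase. The second comes to a reaction energy of -39.8 kcal/mol between the separate, relaxed molecules of the two sides, in electronic energy at B3LYP/6-31G(d)//B3LYP-D3(BJ)/def2-SVP in the gas phase.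

Back to the saddle point, and to the size of each shift in its barrier. For the first single point, from B3LYP-D3(BJ)/def2-SVP to B3LYP-D3(BJ)/6-31G(d)//B3LYP-D3(BJ)/def2-SVP the barrier, counted from the reactant at its lowest located minimum, falls by 1.4 kcal/mol; both barriers are in electronic energy in the gas phase. For the second, from B3LYP-D3(BJ)/def2-SVP to B3LYP/6-31G(d)//B3LYP-D3(BJ)/def2-SVP the barrier, counted from the reactant at its lowest located minimum, falls by 1.2 kcal/mol; both barriers are in electronic energy in the gas phase.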